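I begin with the drawn structures: `C(C1CCCCC1)CS(=O)(=O)/[CH:4]=[CH:1]/c1ccc(c(c1)O)O.C1[CH:2]=[CH:5][CH:8]=[CH:6]1>>C1[C@@H:2]2[C@@H:4](S(=O)(CCC3CCCCC3)=O)[C@@H:1]([C@H:6]1[CH:8]=[CH:5]2)c1ccc(O)c(c1)O`. Two molecules stand left of the arrow. The substrate has the alkene bond C4-C1. C4 carries the sulfonyl group, whose chain ends in a cyclohexane ring. C1 carries a benzene ring with two adjacent hydroxyl groups. The cyclopentadiene is a ring of five carbons with one methylene carbon. Its double bonds are C6-C8 and C5-C2. On the right I read two new bonds, C1-C6 and C4-C2. C4-C1 falls to a single bond. C6-C8 and C5-C2 drop to single bonds too. C8-C5 becomes double. In the product the methylene carbon links C6 and C2. I commit to that reading.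

The drawing shows a Diels-Alder reaction.

Now the forecast. The forecaster was given the drawings, the bonds that change, the method and the questions, but no number. The forecaster reasoned that the sulfonyl group would lower the acceptor orbital of the alkene. It expected the largest coefficient on C1, the carbon remote from sulfur. It reasoned that C1-C6 would then be the tighter of the two new bonds at the saddle point. The forecaster thought the ring on C1 would work partly against this, with its hydroxyl groups donating into the alkene. So it expected only a moderate gap between the two lengths. For the height, the forecaster judged that cyclopentadiene should be highly reactive and that the sulfone should activate the alkene. It expected the substituents on both alkene carbons and the lost conjugation of the ring to cost energy. It assumed that attraction between the partners in the gas phase would bring the barrier down considerably.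

I turn to the calculation. The neural network potential OrbMol v2 produced both geometries and energies. The potential mimics ωB97M-V with def2-TZVPD. Energies and geometries both carry a correction from a small network trained on like steps at the potential's target DFT level. The measure is gas-phase electronic energy, from the separated molecules.

I take the height next. The step as drawn carries a barrier that comes to 12.5 kcal/mol. The blind forecast of 14.0 kcal/mol for the barrier was 1.5 kcal/mol too high. The two sides stand apart by a -29.0 kcal/mol reaction energy, between the separate, relaxed molecules of both sides. The barrier comes from a single starting conformer.

Now I look inside the saddle point. GFN2-xTB provided charges and Wiberg bond orders. The two new bonds show a bond order of 0.30 for C1-C6 at the saddle and a bond order of 0.33 for C4-C2. The alkene bond shows a bond order of 1.47 for C4-C1. The diene carbons show a bond order of 1.48 for C6-C8, a bond order of 1.46 for C5-C2 and a bond order of 1.39 for C8-C5. Charge comes next: the substrate has taken up electron density at the saddle point, and the cyclopentadiene has given up electron density at the saddle point.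

Distances remain. For scale I note C1-C6 of length 1.58 Å at the product end of the path and a C4-C2 distance of 1.56 Å at the path's end. Against those I set the saddle point. The computed structure shows C1-C6 of length 2.22 Å in the transition state. The guess of 2.18 Å for C1-C6 came out 0.04 Å too short. The other new bond shows a C4-C2 length of 2.20 Å in the transition state. The guess of 2.32 Å for C4-C2 ended up 0.12 Å too long. The sulfonyl group on the alkene lies under the diene (endo), and the other approach is not told here.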